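`C1CC1[C@@H:3]([O:8][CH:5]=[CH2:9])[CH:7]=[CH2:1]`

Trace with me the ring of atoms in which the bonds change: C1, C7, C3, O8, C5, C9. In the reactant `C1CC1[C@@H:3]([O:8][CH:5]=[CH2:9])[CH:7]=[CH2:1]` five links of that chain are already there. What is missing is the link from C9 to C1, the two methylene ends.

What has to happen on the way to `C1CC1/[CH:3]=[CH:7]/[CH2:1][CH2:9][CH:5]=[O:8]`? C9-C1 forms. O8-C3 breaks. C5-O8 rises to a double bond, and the vinyl ether carbon C5 becomes an aldehyde carbon. C3-C7 rises to a double bond. C9-C5 drops to a single bond, and C7-C1 drops to a single bond. The cyclopropyl group on C3 is drawn the same on both sides and takes no part in the list of changes.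

What shape does the saddle point have? There the reacting atoms form a ring of six atoms, and the calculation finds it as a chair. That geometry, and the minima on both sides of it, were optimised at B3LYP-D3(BJ)/def2-SVP in the gas phase; every other level you will hear about is a single point on those geometries.

Now the questions you need to carry with you. How high is the barrier at the geometry's own level? What do the other levels give for the same saddle point? And by how much does each of them differ from the first?

Before any energy, note the convention: what follows is electronic energy at B3LYP-D3(BJ)/def2-SVP in the gas phase wherever nothing else is named, with each barrier counted from the reactant at its lowest located minimum.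

Here are the barriers, one level after another: on the geometries optimised at B3LYP-D3(BJ)/def2-SVP, the saddle point's and those of the minima on both sides, the barrier in electronic energy above the reactant at its lowest located minimum in the gas phase comes to 25.0 kcal/mol at B3LYP-D3(BJ)/def2-SVP, 26.2 kcal/mol at B3LYP/def2-SVP, 31.3 kcal/mol at M06-2X/def2-TZVP, 30.2 kcal/mol at ωB97M-V/def2-TZVP and 30.0 kcal/mol at ωB97X-D/def2-TZVP.

You have the dispersion term as a separate item for this saddle point: at B3LYP-D3(BJ)/def2-SVP, in electronic energy, the D3(BJ) dispersion term lowers the barrier, counted from the reactant at its lowest located minimum, by 1.2 kcal/mol.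

What about the reaction energy? At the geometry's own level the step comes with a reaction energy of -17.4 kcal/mol in electronic energy between the separate, relaxed molecules of the two sides at B3LYP-D3(BJ)/def2-SVP in the gas phase. The next level in our order yields a reaction energy of -18.8 kcal/mol in electronic energy between the separate, relaxed molecules of the two sides at B3LYP/def2-SVP//B3LYP-D3(BJ)/def2-SVP in the gas phase. Then you have a reaction energy of -15.6 kcal/mol in electronic energy between the separate, relaxed molecules of the two sides at M06-2X/def2-TZVP//B3LYP-D3(BJ)/def2-SVP in the gas phase. After that comes a reaction energy of -17.6 kcal/mol in electronic energy between the separate, relaxed molecules of the two sides at ωB97M-V/def2-TZVP//B3LYP-D3(BJ)/def2-SVP in the gas phase. The remaining level returns a reaction energy of -19.6 kcal/mol in electronic energy between the separate, relaxed molecules of the two sides at ωB97X-D/def2-TZVP//B3LYP-D3(BJ)/def2-SVP in the gas phase.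

Now the shifts of the barrier against the geometry's own level, in the same order of levels. To begin, set against B3LYP-D3(BJ)/def2-SVP, M06-2X/def2-TZVP//B3LYP-D3(BJ)/def2-SVP raises the barrier, counted from the reactant at its lowest located minimum, by 6.3 kcal/mol, both in electronic energy in the gas phase. Next, set against B3LYP-D3(BJ)/def2-SVP, ωB97M-V/def2-TZVP//B3LYP-D3(BJ)/def2-SVP raises the barrier, counted from the reactant at its lowest located minimum, by 5.2 kcal/mol, both in electronic energy in the gas phase. And to close the series, set against B3LYP-D3(BJ)/def2-SVP, ωB97X-D/def2-TZVP//B3LYP-D3(BJ)/def2-SVP raises the barrier, counted from the reactant at its lowest located minimum, by 5.0 kcal/mol, both in electronic energy in the gas phase.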